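In the reaction `COC[C:4]#[N+:7][S-:5].CS[CH:3]=[CH2:1]>>COC[C:4]1=[N:7][S:5][C@H:3](SC)[CH2:1]1`, a methoxymethyl group sits on C4 of one partner and a methylthio group on C3 of the other. The step drawn here, read from left to right, is a 1,3-dipolar cycloaddition of a nitrile sulfide to an alkene. On the left, the nitrile sulfide `COC[C:4]#[N+:7][S-:5]` is an open chain in which C4 is triply bonded to N7 and N7 is singly bonded to the terminal atom S5; N7 carries a formal positive charge and S5 a formal negative charge. Its partner, methyl vinyl sulfide `[CH2:1]=[CH:3]SC`, has a double bond C1-C3 that joins the terminal methylene carbon C1 to C3, which bears one hydrogen besides the sulfur of the methylthio group. On the right stands one neutral molecule, `COC[C:4]1=[N:7][S:5][C@H:3](SC)[CH2:1]1`, with a five-membered ring of C4, N7, S5, C3 and C1. Two bonds are new: C4-C1 forms between the nitrile carbon and the methylene end, and S5-C3 forms between the terminal sulfur and the carbon bearing the methylthio group. The bond C4-N7 is double in the product, and C1-C3 drops to a single bond. No pair of bonded atoms is separated. In the product, C3 carries S5, the methylthio sulfur, C1 and one hydrogen, and it is drawn as a stereocentre of defined configuration. By reaction energy is meant the difference between the separate, relaxed molecules of the two sides; the geometries come from B3LYP-D3(BJ)/def2-SVP and stay the same at both levels; electronic energies in the gas phase are used throughout. This step's reaction energy is -39.2 kcal/mol at B3LYP/def2-SVP and -48.7 kcal/mol at B3LYP-D3(BJ)/def2-SVP: a shift of -9.5 kcal/mol. For this class (792 counted steps), the same change of level shifts the reaction energy by -10.1 kcal/mol in the median, by -11.9 kcal/mol to -8.1 kcal/mol in eight of ten; among those counted, this step lies inside that span. For a further step in this class, take 10.1 kcal/mol off the value at B3LYP/def2-SVP, and the result estimates its reaction energy at B3LYP-D3(BJ)/def2-SVP, allowing 2.0 kcal/mol, that span's farthest reach from its median; it is the shift's spread that the margin measures: how near either level comes to the true value is another matter. Worked on this step, -39.2 kcal/mol less 10.1 kcal/mol makes -49.3 kcal/mol, where B3LYP-D3(BJ)/def2-SVP gives -48.7 kcal/mol; 0.6 kcal/mol apart, inside the margin.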